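`C[S@@:1](=O)[O:8][CH2:5][C:6](C=O)=[CH2:3]`

Look at two bonds, C3-S1 and C5-O8, in this step: `C[S@@:1](=O)[O:8][CH2:5][C:6](C=O)=[CH2:3]>>C[S:1](=O)([CH2:3][C:6](C=O)=[CH2:5])=[O:8]`. The step drawn here, read from left to right, is a [2,3] rearrangement of an allyl sulfinate to an allyl sulfone. Which of the two is made and which is broken? C3-S1 forms, and C5-O8 breaks. What do you have on the left? S1 carries a methyl group, a doubly bonded oxygen and O8, and as drawn it is a stereocentre. O8 is joined to the methylene carbon C5, and C5 to C6. C6 carries a formyl group and has a double bond to the methylene end C3. And what do you have on the right? S1 carries the methyl group, two doubly bonded oxygens, one of them O8, and the methylene carbon C3. C3 sits on C6 by a single bond, and C5 is now the methylene end, with a double bond to C6. All energies are electronic energies in the gas phase; each reaction energy is taken between the reactant and the product, each at its lowest located minimum; the two levels differ in how the energy is computed, not in the structures: the geometries are those of B3LYP-D3(BJ)/def2-SVP. This step's reaction energy reads 1.1 kcal/mol at B3LYP-D3(BJ)/def2-SVP and -13.6 kcal/mol at ωB97M-V/def2-TZVP; that is a shift of -14.7 kcal/mol; so the reaction energy changes sign with the level. Within the class, over 98 counted steps, the shift has a median of -14.6 kcal/mol, eight of ten from -15.4 kcal/mol to -13.5 kcal/mol; this step is among those counted and lies inside that span. Given a further step of the class, the estimate of the reaction energy at ωB97M-V/def2-TZVP is the value at B3LYP-D3(BJ)/def2-SVP less 14.6 kcal/mol, usually to within 1.1 kcal/mol, as far as that span reaches from the median; the margin tells how well the one level can stand in for the other in this class, not how accurate either is. This step by the rule: 1.1 kcal/mol less 14.6 kcal/mol comes to -13.5 kcal/mol; the value computed at ωB97M-V/def2-TZVP is -13.6 kcal/mol, a gap of 0.1 kcal/mol, inside the margin; taken over unchanged, the value at B3LYP-D3(BJ)/def2-SVP would lie 14.7 kcal/mol from the one at ωB97M-V/def2-TZVP.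

How often such an estimate holds was counted on some computed cases of the class; for further cases it may hold less often.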